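`O=C(Nc1nccs1)c1c(C(F)(F)F)nc2c([S@@+:8](C(F)(F)F)[O-:4])cccc2c1[O-].C[CH2:9][Br:3]`

How high is the price for moving the ethyl group of bromoethane onto the sulfur-bound oxygen O4?

Here is the reaction as drawn: `O=C(Nc1nccs1)c1c(C(F)(F)F)nc2c([S@@+:8](C(F)(F)F)[O-:4])cccc2c1[O-].C[CH2:9][Br:3]>>C[CH2:9][O:4][S@@+:8](c1cccc2c([O-])c(C(=O)Nc3nccs3)c(C(F)(F)F)nc12)C(F)(F)F.[Br-:3]`

The change drawn is a displacement of halide from an alkyl halide by an anion.

Look at the drawing. S8 carries a formal positive charge and three groups: O4 with a formal negative charge, a trifluoromethyl group and a carbon of the fused ring system. That ring system also holds a second oxygen with a formal negative charge, and an amide that runs out to a five-membered ring containing sulfur and nitrogen. The other partner is simple: C9 is a methylene carbon bearing a methyl group and Br3. Comparing the two sides of the drawing, O4-C9 forms and C9-Br3 breaks. O4 stays on S8, and the sulfur keeps its trifluoromethyl group and its ring.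

That leaves some practical questions. How long are the two reacting bonds at the transition state? How straight is the line from O4 through C9 to Br3? How far has each bond changed there, and which partner gives up electrons?

The bromoethane comes with C9-Br3 at 1.96 Å at the reactant end, and the product carries O4-C9 of length 1.49 Å at the product end of the path. Between those two pictures stands the transition state, with 1.86 Å for O4-C9 and 2.72 Å for C9-Br3 in the transition state. That same structure has an angle O4-C9-Br3 of 161° in the transition state.

To judge how far each bond has changed, one definition is needed: GFN2-xTB provided the Wiberg bond orders and the charges. The saddle point shows O4-C9 with a bond order of 0.40 at the saddle point and C9-Br3 with a bond order of 0.40. The bond tying O4 to S8 is drawn single on both sides. The transition state has S8-O4 with a bond order of 1.55.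

Electrons next: the substrate has given up charge at the transition state, and the bromoethane has taken up charge at the saddle point.

Now for the cost. The neural network potential OrbMol v2 supplied both geometries and energies. As for energies, the zero is the complex of the two partners, with gas-phase electronic energy, if nothing else is said. For this displacement the calculation returns a barrier that comes to 37.5 kcal/mol. The barrier comes from a single starting conformer. The potential approximates ωB97M-V/def2-TZVPD.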